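`C[N:7]1[C:9](=[O:5])[C:3](=[O:1])[CH:8]=[C:10]1c1ccc(C=O)cc1`

Which groups sit on the ring atoms that react? N7 carries a methyl group, and C10 carries a phenyl ring with a formyl group at its para position. C8, bonded to C10 and C3, carries one hydrogen. C9 and C3 are carbonyl carbons bonded to each other, C9 with O5 and C3 with O1, and C9 is also bonded to N7. The reaction as drawn is `C[N:7]1[C:9](=[O:5])[C:3](=[O:1])[CH:8]=[C:10]1c1ccc(C=O)cc1>>C/[N:7]=[C:10](\c1ccc(C=O)cc1)[CH:8]=[C:3]=[O:1].[C-:9]#[O+:5]`.

The step drawn here, read from left to right, is a loss of carbon monoxide from a pyrrole-2,3-dione to an imidoylketene.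

What kind of ring does the reactant hold? It is a five-membered ring of one nitrogen and four carbons. N7 is an amide nitrogen through C9, and its other ring bond goes to C10, one end of the double bond C8-C10.

Which bonds break? Two do: N7-C9 and C9-C3. Both are bonds of C9, so C9 leaves the ring with O5 as its one remaining partner. No new bond joins two atoms that were apart in the reactant.

Which bonds change their drawn order? N7-C10 rises to a double bond. C8-C10 drops to a single bond. C3-C8 rises to a double bond. C9-O5 rises to a triple bond. C3-O1 is drawn double on both sides.

What is new in the products? The ring is gone, and an open chain stands in its place, with an imine at one end and a ketene at the other. The second product is carbon monoxide, with a formal negative charge on C9 and a formal positive charge on O5.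

Counted from the reactant at its lowest located minimum: electronic energies, gas phase, geometries from B3LYP-D3(BJ)/def2-SVP throughout. At B3LYP-D3(BJ)/def2-SVP this step's barrier is 45.0 kcal/mol, at B3LYP-D3(BJ)/def2-TZVP 40.3 kcal/mol: a move by -4.7 kcal/mol. In its class, 84 steps computed alike, the same change comes to -4.9 kcal/mol in the median and to between -5.8 kcal/mol and -4.6 kcal/mol in eight of ten: this step lies inside that span. Add the class's median to a barrier at B3LYP-D3(BJ)/def2-SVP: in eight of ten or more of these steps the sum lay within 0.9 kcal/mol of the barrier at B3LYP-D3(BJ)/def2-TZVP; on a next step of the class allow for as much. Held against this step: the sum, 40.1 kcal/mol, lies 0.2 kcal/mol from the barrier at B3LYP-D3(BJ)/def2-TZVP, 40.3 kcal/mol: inside the allowance.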